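Put yourself in the forecaster's seat. It could see the structures and the bonds that change, and it saw no number of the calculation: no energy, no length, no bond order. Here is what it had: `c1ccccc1O[C@@:1]([NH2+:6][C@@H]1[C@@H](C(=O)/C=C/c2ccccc2)C(=O)N(C)C(=O)N1C)([O-:3])OC(C)(C)C.c1[nH:11][c:5](ccc1)=[O:7]>>c1c(O[C@@:1]([OH:3])(OC(C)(C)C)[NH:6][C@@H]2[C@H](C(=O)N(C(N2C)=O)C)C(=O)/C=C/c2ccccc2)cccc1.c1ccc[c:5]([OH:7])[n:11]1`

What happens here is a proton relay through 2-pyridone that turns a zwitterionic tetrahedral adduct into the neutral form.

What can you read off the drawing? Look at C1 in the substrate. It carries O3, N6, a phenoxy group and a tert-butoxy group. O3 bears a negative charge, and N6 bears a positive charge and holds H6. In the pyridone, N11 holds H11 and C5 carries O7. Two bonds form, O3-H11 and H6-O7, and two break, N6-H6 and N11-H11. In the products N6 is neutral, O3 holds the former H11, O7 holds the former H6 and N11 has lost its hydrogen.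

How high should the barrier be? The forecaster reasoned that separated charges on nearby atoms were very unfavourable in the gas phase. It reasoned that an alkoxide was far more basic than the nitrogen-hydrogen of the pyridone was acidic. The forecaster assumed that the partners lay tightly together in the reactant and that no cost of association would enter the barrier. The forecaster judged that the reorganisation of the two contacts between them was what remained. Zero-point loss in the transferring modes should reduce the barrier further. The barrier should therefore be small.

And the two forming bonds? The forecaster reasoned that the alkoxide was the driving force. H11 should be largely on O3 at the transition state. That would give O7 a developing negative charge, and this charge should pull H6 from N6. The transfer of H6 should be the less complete of the two. The forecaster concluded that O3-H11 should be fairly short at the transition state and that H6-O7 should be long.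

Now for the calculation. The neural network potential OrbMol v2 supplied the energies and geometries. Here gas-phase free energy (298 K, 1 atm, Grimme's treatment of low modes) is meant, counted from the reactant-side minimum; in that minimum the molecules form a single complex.

What separates reactant and product? You get a reaction energy of -2.8 kcal/mol from the first minimum to the last, the products staying together as one complex. And how high is the climb between them? The calculation arrives at a barrier that comes to 1.9 kcal/mol. The blind forecast of 3.5 kcal/mol for the barrier turned out 1.6 kcal/mol too high. The start is one located arrangement of the partners, in one conformer, which need not be the lowest.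

Next, the saddle point itself, beginning with the bonds that break. For the ammonium side you have N6-H6 measuring 1.05 Å at the path's start, set beside N6-H6 measuring 1.33 Å in the transition structure. For the pyridone side you have N11-H11 of length 1.04 Å at the reactant end of the path, set beside an N11-H11 separation of 1.12 Å in the transition state. N6-H6 at the saddle point, 1.33 Å, is longer than N11-H11, 1.12 Å.

How far has each bond changed? The Wiberg bond orders are those of GFN2-xTB. The two breaking bonds show a bond order of 0.39 for N6-H6 at the saddle point and a bond order of 0.65 for N11-H11. The two forming ones show a bond order of 0.23 for O3-H11 and a bond order of 0.48 for H6-O7. The guess that H11 would be largely on O3, with the transfer of H6 the less complete, did not hold. Around the central carbon you find a bond order of 1.21 for C1-O3 and a bond order of 0.83 for N6-C1. On the pyridone ring you find a bond order of 1.31 for O7-C5.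

That brings you to the lengths of the forming bonds. At O3 the optimised structures have O3-H11 at 1.00 Å at the path's product end, set beside O3-H11 at 1.42 Å in the transition structure. The guess of 1.15 Å for O3-H11 was 0.27 Å too short. At O7 they have H6-O7 at 0.99 Å at the product end, set beside H6-O7 measuring 1.18 Å in the transition structure. The guess of 1.40 Å for H6-O7 lay 0.22 Å too long. The potential was built to copy ωB97M-V/def2-TZVPD. The energy of the saddle point was lowered by three tenths of a kcal/mol, a correction fitted to DFT on like steps.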